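`CC[N:1]=[N+:5]=[N-:2].COC(=O)CC[C:6]#[CH:4]>>CC[n:1]1[n:5][n:2][c:6](CCC(=O)OC)[cH:4]1`

`CC[N:1]=[N+:5]=[N-:2].CCOC(=O)C[C:6]#[CH:4]>>CCOC(=O)C[c:6]1[n:2][n:5][n:1](CC)[cH:4]1`

Taken from left to right as drawn, the one reaction is a 1,3-dipolar cycloaddition of an azide to an alkyne and so is the other.

The single change between the two structures is one group on the side chain of the alkyne: the (methoxycarbonyl)methyl member has a (methoxycarbonyl)methyl group where the ethoxycarbonyl member has an ethoxycarbonyl group. On the left-hand side of each reaction stand two molecules. One is ethyl azide, with the ethyl group on N1, N5 in the middle of the azide chain and N2 at its end. The other is a terminal alkyne, with the triple bond C4-C6, a hydrogen on C4 and a methylene carbon on C6. The changed group stands on that methylene carbon, so one carbon atom separates it from C6, and it is bonded to no atom whose bonds change. On the right-hand side of each reaction stands one molecule, a triazole with a five-membered ring of N1, N5, N2, C6 and C4. Its new bonds, in both members, are N1-C4 and N2-C6. No bond breaks: C4-C6, N1-N5 and N5-N2 are ring bonds here, while the triple bond at C4-C6 is gone, and so are the formal charges on N5 and N2. On the right-hand side the changed group keeps its place, on the methylene carbon attached to the ring atom C6.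

Two reaction energies within 1.0 kcal/mol of each other are too close to call; otherwise the more negative one is named as the lower; the four numbers rest on the structures optimised at B3LYP-D3(BJ)/def2-SVP, on which the harmonic frequencies are computed at the same level; either member's reaction energy is a difference between the separate, relaxed molecules of the two sides: right-hand side less left-hand side; neither the level nor the medium changes: each number is a reaction energy at B3LYP-D3(BJ)/def2-SVP in the gas phase; the zero-point-corrected energy of a molecule is its electronic energy together with what its harmonic vibrations hold at absolute zero.

In electronic energy, -77.2 kcal/mol is computed as the reaction energy of the (methoxycarbonyl)methyl member, -78.4 kcal/mol as that of the ethoxycarbonyl member; the two differ by 1.2 kcal/mol, with the ethoxycarbonyl member the lower.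

The (methoxycarbonyl)methyl member has a reaction energy of -72.0 kcal/mol in the zero-point-corrected energy, the ethoxycarbonyl member one of -73.3 kcal/mol: the ethoxycarbonyl member is lower in reaction energy by 1.3 kcal/mol.

The difference, the ethoxycarbonyl member's reaction energy less the (methoxycarbonyl)methyl member's, is what a formal exchange would cost or give: the ethoxycarbonyl member's reaction forwards together with the (methoxycarbonyl)methyl member's backwards.

The step from electronic energy to the zero-point-corrected energy changes the reaction energy of the (methoxycarbonyl)methyl member by +5.2 kcal/mol and that of the ethoxycarbonyl member by +5.1 kcal/mol: the difference goes from -1.2 kcal/mol to -1.3 kcal/mol, a change of 0.1 kcal/mol.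

From 327 reactions of this class 420 pairs were formed and counted: signs aside, the median is 5.0 kcal/mol for a reaction energy's shift and 0.1 kcal/mol for a difference's change, and 0.3 kcal/mol bounds the change in eight pairs out of ten; 264 pairs can be ranked in electronic energy, and in the zero-point-corrected energy the ranking is unchanged in 255, reversed in none and lost, as too close, in 9; this pair was itself counted.

Given a further pair from this class, carry the difference in electronic energy over unchanged; eight times out of ten the difference in the zero-point-corrected energy lies within 0.3 kcal/mol of that; the lower member stays the lower in 255 of 264 pairs that can be ranked; for a single reaction energy the median shift is 5.0 kcal/mol, two times the difference's 0.1 kcal/mol or more; whether the harmonic treatment is right in itself, these counts do not say.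

This pair's own difference changes by 0.1 kcal/mol between the two settings, within the rule's 0.3 kcal/mol; in electronic energy as in the zero-point-corrected energy, the lower reaction energy belongs to the ethoxycarbonyl member.

How often such an estimate holds was counted on some computed cases of the class; for further cases it may hold less often.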